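A: As drawn, the step is `c1(O)c2C(=O)[C@@H](c3cc(/C=C/C(=O)c4c(cc(O)cc4)O)c[c:5]c3OC[CH:4]=[CH2:2])[C@@H](Oc2cc(O)c1)c1ccc(O)cc1>>O1c2[c:5]([CH2:2][CH:4]C1)cc(/C=C/C(=O)c1ccc(O)cc1O)cc2[C@H]1[C@H](c2ccc(cc2)O)Oc2c(C1=O)c(O)cc(c2)O`. C5 is a ring carbon bearing the unpaired electron, and its neighbour in the ring carries the ether oxygen. That oxygen is joined through a methylene to C4, the inner alkene carbon of the allyl group, and C2 is the terminal methylene.

B: Which bonds change?

A: C2-C5 forms, and C2-C4 drops to a single bond. In the product C4 carries the unpaired electron.

A: As drawn, the step is a closure of a six-membered ring by an aryl radical on an allyl group.

B: What barrier would one expect from the structures?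

A: The forecaster reasoned that aryl radicals would be very reactive, so the intrinsic barrier at an unactivated terminal alkene should be small. It argued that the short tether would hold C4 back and spoil the angle of attack. It also expected some cost for reorganising the reactant.

B: And the forming bond?

A: The forecaster expected an early transition state with a long forming bond, since the step should be strongly exothermic. It thought the tether would pull that bond slightly tighter than in an open intermolecular case.

B: What does the optimised saddle point show?

A: The calculation returns C2-C5 measuring 2.33 Å in the transition structure, and the product has a C2-C5 distance of 1.51 Å at the path's end. Concerning the new bond, the blind forecast of 2.32 Å for C2-C5 at the saddle point proved 0.01 Å too short.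

B: And the alkene bond?

A: The reactant has C2-C4 at 1.32 Å at the path's start, the saddle point C2-C4 at 1.34 Å at the saddle, and the product C2-C4 at 1.48 Å in the path's last minimum.

B: How large is the barrier?

A: OrbMol v2 (a neural network potential) produced both geometries and energies. Counting starts at the starting minimum, with gas-phase electronic energy. The step has a 6.0 kcal/mol barrier. The blind guess of 8.0 kcal/mol for the barrier lay 2.0 kcal/mol too high. One starting conformer stands behind the barrier.

B: Where does the step finish?

A: The calculation assigns it a reaction energy of -39.2 kcal/mol, from one end of the path to the other. The potential imitates ωB97M-V in def2-TZVPD.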